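A ring of five reacting atoms stands at the saddle point of this step: `[CH:6]#[N+:9][O-:5].C[C:7](C)=[S:4]>>C[C:7]1(C)[O:5][N:9]=[CH:6][S:4]1`. Its atoms are C6, N9 and O5 from the left-hand molecule `C#[N+][O-]`, and C7 and S4 from `C[C:7](C)=[S:4]`, whose C7 carries two methyl groups.

Which bonds must change? Reading the two sides of the arrow, two bonds form, C6-S4 and O5-C7. S4-C7 drops to a single bond. C6-N9 is drawn triple on the left and double on the right. The product `C[C:7]1(C)[O:5][N:9]=[CH:6][S:4]1` holds all five atoms in one ring, with the two methyl groups on C7, between O5 and S4. As drawn, from left to right, this step is a 1,3-dipolar cycloaddition of a nitrile oxide to a thiocarbonyl group.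

On what structures do the energies rest? The saddle point and the minima on both sides were optimised at B3LYP-D3(BJ)/def2-SVP in the gas phase. Every other level is a single point on those geometries. Unless something else is named, an energy here is an electronic energy at B3LYP-D3(BJ)/def2-SVP in the gas phase, and a barrier is counted from the separated molecules.

What does going from that level to each of the others do to the barrier? Two of the others carry one functional name and two different basis sets. For the first of this pair, set against B3LYP-D3(BJ)/def2-SVP, B3LYP/6-31G(d)//B3LYP-D3(BJ)/def2-SVP raises the barrier, counted from the separated molecules, by 4.6 kcal/mol, both in electronic energy in the gas phase (this shift includes the effect of dropping the dispersion correction). For the second, set against B3LYP-D3(BJ)/def2-SVP, B3LYP/def2-SVP//B3LYP-D3(BJ)/def2-SVP raises the barrier, counted from the separated molecules, by 5.3 kcal/mol, both in electronic energy in the gas phase.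

A third level keeps the basis set of the geometry's own level and carries another functional. With it, set against B3LYP-D3(BJ)/def2-SVP, PBE0-D3(BJ)/def2-SVP//B3LYP-D3(BJ)/def2-SVP moves the barrier, counted from the separated molecules, by 0.1 kcal/mol, which counts as about the same, both in electronic energy in the gas phase.

The remaining two carry another functional and another basis set each. Going to the first of them, set against B3LYP-D3(BJ)/def2-SVP, ωB97M-V/def2-TZVP//B3LYP-D3(BJ)/def2-SVP raises the barrier, counted from the separated molecules, by 4.0 kcal/mol, both in electronic energy in the gas phase. Going to the second, set against B3LYP-D3(BJ)/def2-SVP, ωB97X-D/6-311+G(d,p)//B3LYP-D3(BJ)/def2-SVP raises the barrier, counted from the separated molecules, by 5.1 kcal/mol, both in electronic energy in the gas phase.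

How high does the barrier stand at each level? In the calculation, the barrier in electronic energy above the separated molecules in the gas phase, always with the saddle point and the minima on both sides as optimised at B3LYP-D3(BJ)/def2-SVP, comes to 2.2 kcal/mol at B3LYP-D3(BJ)/def2-SVP, 6.8 kcal/mol at B3LYP/6-31G(d), 7.5 kcal/mol at B3LYP/def2-SVP, 2.3 kcal/mol at PBE0-D3(BJ)/def2-SVP, 6.2 kcal/mol at ωB97M-V/def2-TZVP and 7.3 kcal/mol at ωB97X-D/6-311+G(d,p).

What energy separates the relaxed molecules of the two sides, level by level? The calculation assigns the step a -40.7 kcal/mol reaction energy in electronic energy between the separate, relaxed molecules of the two sides at B3LYP-D3(BJ)/def2-SVP in the gas phase. Next stands a -39.3 kcal/mol reaction energy in electronic energy between the separate, relaxed molecules of the two sides at B3LYP/6-31G(d)//B3LYP-D3(BJ)/def2-SVP in the gas phase. Beside it stands a -35.4 kcal/mol reaction energy in electronic energy between the separate, relaxed molecules of the two sides at B3LYP/def2-SVP//B3LYP-D3(BJ)/def2-SVP in the gas phase. Then comes a -46.4 kcal/mol reaction energy in electronic energy between the separate, relaxed molecules of the two sides at PBE0-D3(BJ)/def2-SVP//B3LYP-D3(BJ)/def2-SVP in the gas phase. The series continues with a -47.3 kcal/mol reaction energy in electronic energy between the separate, relaxed molecules of the two sides at ωB97M-V/def2-TZVP//B3LYP-D3(BJ)/def2-SVP in the gas phase. It closes with a -43.1 kcal/mol reaction energy in electronic energy between the separate, relaxed molecules of the two sides at ωB97X-D/6-311+G(d,p)//B3LYP-D3(BJ)/def2-SVP in the gas phase.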